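Before any calculation, a forecaster could see the structures, the bonds that change, the level, the medium and the question asked, but it could see no number of the calculation. The step on view is `O=[N+]([O-])c1ccc(/[CH:5]=[CH:7]/[CH2:3][S:8][C:4]#[N:6])cc1>>O=[N+]([O-])c1ccc([C@H:5]([N:6]=[C:4]=[S:8])[CH:7]=[CH2:3])cc1`. As drawn, from left to right, this step is a [3,3]-sigmatropic rearrangement of an allylic cyanate or thiocyanate to an isocyanate or isothiocyanate.

In the reactant, a nitrophenyl ring carries C5, C5 is doubly bonded to C7, and C7 is joined to the methylene carbon C3. C3 bears S8, and S8 bears the cyano group made of C4 and N6. In the product, N6 sits on C5, C7 and C3 form a terminal vinyl group, and the chain N6-C4-S8 is an isothiocyanate group. Of the bonds named on the two sides, N6-C5 forms and S8-C3 breaks. Along the allyl part, C3-C7 rises to a double bond and C7-C5 drops to a single bond. In the cyano fragment, C4-S8 rises to a double bond and N6-C4 drops from a triple to a double bond. The reacting atoms C3, C7, C5, N6, C4 and S8 form a ring of six atoms at the transition state.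

From these structures the forecaster reasoned that the isothiocyanate would be the more stable side, so the step should release energy. It reasoned that such a step should have its transition state on the reactant side. The forecaster expected S8-C3 to be stretched well beyond its normal length while N6-C5 should still be long and weakly formed. The forecaster judged N6-C5 to be a little shorter than S8-C3 at that point. The forecaster argued that C5 would lose its conjugation with the aryl ring on becoming tetrahedral, and that this loss should raise the barrier slightly. The aryl group should stabilize partial positive character at C5 during the loosening of the sulfur-carbon bond, and the polarizable sulfur should lower the barrier slightly as well. From these effects the forecaster inferred a single value for the barrier. The forecaster concluded that the transition state would be early.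

Now the energies. The level is ωB97M-V/def2-TZVP//B3LYP-D3(BJ)/def2-SVP in the gas phase and the energies are given in enthalpy, unless something else is named; a barrier is counted from the reactant at its lowest located minimum. The balance of the step is a 0.1 kcal/mol reaction energy in enthalpy between the separate, relaxed molecules of the two sides at ωB97M-V/def2-TZVP//B3LYP-D3(BJ)/def2-SVP in the gas phase. For the climb the calculation has a barrier in enthalpy above the reactant at its lowest located minimum at ωB97M-V/def2-TZVP//B3LYP-D3(BJ)/def2-SVP in the gas phase that comes to 26.2 kcal/mol. The blind forecast of 27.0 kcal/mol for the barrier in enthalpy above the reactant at its lowest located minimum at ωB97M-V/def2-TZVP//B3LYP-D3(BJ)/def2-SVP in the gas phase lies 0.8 kcal/mol over the calculated value and counts as a hit.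

Next comes the geometry of the saddle point, which carries a single imaginary frequency of 231i cm-1. The path has a single stage. On the sulfur side the optimised structures have S8-C3 measuring 1.88 Å at the reactant end of the path and S8-C3 measuring 2.79 Å at the transition state. The forecast of 2.45 Å for S8-C3 is 0.34 Å shorter than the calculated value. On the nitrogen side stand N6-C5 measuring 1.44 Å at the product end of the path and N6-C5 measuring 2.10 Å at the transition state. For this bond, the forecast of 2.25 Å for N6-C5 is 0.15 Å longer than the calculated value and counts as a hit.

How far have the bonds come? The bond orders are of Wiberg's kind, in the IAO basis and the charges are IAO charges, at B3LYP-D3(BJ)/def2-SVP. The two bonds that form and break carry a bond order of 0.33 for N6-C5 at the transition state and a bond order of 0.22 for S8-C3. The cyano fragment has a bond order of 2.34 for N6-C4 and a bond order of 1.57 for C4-S8. The allyl part has a bond order of 1.65 for C3-C7 and a bond order of 1.30 for C7-C5. Sulfur carries 0.23 e on S8 at the reactant end of the path and -0.02 e on S8 at the transition state, and nitrogen carries -0.23 e on N6 at the reactant end of the path and -0.32 e on N6 at the transition state. Of the stretching of the two forming and breaking bonds in the imaginary mode, N6-C5 makes up 69%. N6-C5 stands at 33% of its change in bond order at the transition state, and S8-C3 stands at 77% of its change in bond order. S8-C3 is further along than N6-C5 at the transition state, with a synchronicity of 0.60 at the transition state. The two forming and breaking bonds have made 55% of their change in bond order on average at the transition state. The blind forecast that the transition state would be early does not hold: the saddle point is central.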